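I start with what is drawn. The reactant is `C=[C:7]1[N:2]=[C:4]=[CH:1]O[C:3]1=C`. It is a six-membered ring. C7 carries an exocyclic methylene group and sits between N2 and C3. C3 carries its own exocyclic methylene group and is bonded to the ring oxygen. On the other side of that oxygen stands C1, which bears one hydrogen. C1 is doubly bonded to C4, and C4 is doubly bonded to N2, so a cumulated unit is built into the ring.

Now the product, `C=[C:7]=[N+:2]=[C-:4][CH:1]1O[C:3]1=C`. C3, C1 and the oxygen make a three-membered ring. C3 keeps its methylene group. C7, N2 and C4 hang off C1 as an open cumulated chain, with a formal positive charge on N2 and a formal negative charge on C4.

I list the changes. C3-C1 forms. C3-C7 breaks. That is a shift of C3 from C7 to C1, and the six-membered ring contracts.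

What would one expect from the structures alone? The forecaster reasoned that the bond to be broken would stretch as the migrating carbon swings toward its destination. It reasoned that the new bond would develop only as the three-membered ring comes near, so the cleavage should run ahead of the closure. The forecaster thought that the cumulated unit in the ring pushes the step forward, while the small ether ring and the separated charges should make the product costly. The forecaster concluded that the transition state should be central. The forecaster argued that the methylene group on C3 would support the migrating carbon and that the negative charge on C4 would spread over the chain. The forecaster judged that this should keep the barrier from being extreme. It expected a single smooth passage over one transition state.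

Now I walk the path. I fix the conventions: energies are given in electronic energy at B3LYP-D3(BJ)/def2-SVP in the gas phase, unless something else is named, and a barrier is counted from the minimum at the reactant end of the path. Also, bond orders are Wiberg bond orders in the IAO basis and charges are IAO charges.

I look at the two carbon-carbon contacts of C3 near the start of the stretch. There, at 2% of the stretch of the path in which the bonds change the electronic energy at B3LYP-D3(BJ)/def2-SVP in the gas phase is 15.8 kcal/mol above the minimum at the reactant end of the path, with C3-C1 at 2.00 Å (bond order 0.10), C3-C7 at 1.52 Å (1.00).

Next I want the top of the profile, and again the same two contacts. In the calculation, at 75% of that stretch the energy is 56.6 kcal/mol, with C3-C1 at 1.52 Å (bond order 0.86), C3-C7 at 2.09 Å (0.37).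

Where is the saddle point? The transition state lies at 75% of the stretch of the path in which the bonds change. On its position, the blind forecast that the transition state would be central does not hold: judged by how far the bond changes have come, the transition state is late.

Which of the two bonds has come further there? At the transition state, C3-C7 is less advanced than C3-C1. I check this against the midpoints of the two changes: C3-C1 is half changed at 32% of the stretch of the path in which the bonds change, and C3-C7 is half changed at 66% of that stretch. Turning to the sequence: the blind forecast that C3-C7 would change before C3-C1 along the path does not hold: along the path C3-C7 lags behind C3-C1.

How many stages does the path have? The forecast that the path would run in one stage holds: the path has a single stage.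

How high is the climb? The path's own profile yields a barrier of 56.6 kcal/mol in electronic energy above the minimum at the reactant end of the path at B3LYP-D3(BJ)/def2-SVP in the gas phase. The single-point refinement yields a barrier of 60.3 kcal/mol in electronic energy above the minimum at the reactant end of the path at ωB97M-V/def2-TZVP//B3LYP-D3(BJ)/def2-SVP in the gas phase. As for the height, the blind forecast of 38.0 kcal/mol for the barrier in electronic energy above the minimum at the reactant end of the path at B3LYP-D3(BJ)/def2-SVP in the gas phase lies 18.6 kcal/mol under the calculated value.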